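Look at what sits at the two ends of the chain in `c1cncc([C:11](=[CH2:8])/[CH:1]=[CH:10]\[CH:5]=[CH:3]/[CH3:4])c1>>c1cncc(/[C:11]([CH3:8])=[CH:1]/[CH:10]=[CH:5]\[CH:3]=[CH2:4])c1`. At one end, C11 bears a pyridine ring, joined through a ring carbon with one further carbon between it and the ring nitrogen, and C11 also carries C8, a methylidene end with two hydrogens. At the other end, C4 is a methyl group on C3, and H4 is one of its three hydrogens. As drawn, from left to right, this step is a [1,7]-sigmatropic hydrogen shift.

What lies between those two ends? Reading from C8, you meet three double bonds, C11-C8, C10-C1 and C3-C5, joined by the single bonds C1-C11 and C5-C10. The two inner double bonds, C10-C1 and C3-C5, are both drawn cis. C1, C10, C5 and C3 each carry one hydrogen and no other group. The atoms of the pyridine ring take no part in the bonds that change.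

Which bonds to hydrogen change? H4-C4 breaks and H4-C8 forms, so H4 ends up on the opposite terminus of the chain. And the carbon skeleton? All seven chain carbons stay joined in the same sequence, and every other change is one of bond order. C11-C8 drops to a single bond, and C1-C11 rises to a double bond. C10-C1 drops to a single bond, and C5-C10 rises to a double bond. C3-C5 drops to a single bond, and C4-C3 rises to a double bond.

What is new in the product? C8 is a methyl group on C11, C4 is a methylidene end with two hydrogens, and the new double bond C5-C10 is drawn cis.

B3LYP-D3(BJ)/def2-SVP, gas phase, for energies, geometries and harmonic frequencies alike; in this class one molecule passes through the saddle point, and both barriers count from the reactant at its lowest located minimum. Zero-point energy is what a molecule's vibrations keep at absolute zero; a barrier takes in its change from starting point to saddle point. A correction of -2.4 kcal/mol leads from 19.9 kcal/mol in electronic energy to 17.5 kcal/mol with zero-point energy. Over 333 counted reactions of the class: a median of -2.6 kcal/mol, -3.0 kcal/mol to -2.2 kcal/mol for four in five. For a further reaction of the class: its electronic barrier less 2.6 kcal/mol, margin 0.4 kcal/mol: enough in at least four of five counted reactions. What the median correction gives here, 17.3 kcal/mol, misses the computed 17.5 kcal/mol by 0.2 kcal/mol: inside the margin.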